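Question: for the step `C[O:3][N:6](O)[C@@H:5](C)[OH:2]>>C[O:3][C@@H:5](C)[N:6](O)[OH:2]`, how high is the barrier, how long are the two breaking bonds at the saddle point, and where on the path does that saddle point lie?

The forecaster could see the two structures, `C[O:3][N:6](O)[C@@H:5](C)[OH:2]` and `C[O:3][C@@H:5](C)[N:6](O)[OH:2]`, and the list of bonds that change. It could see no energy, no optimised geometry and no bond order. The drawn structures say this: O2, the hydroxyl oxygen, sits on C5 in the reactant and on N6 in the product. O3, the methoxy oxygen, sits on N6 in the reactant and on C5 in the product. C5-O2 breaks and N6-O3 breaks, while N6-O2 forms and C5-O3 forms. C5 and N6 are joined to each other on both sides of the arrow, and the reacting atoms close a ring of four atoms at the transition state.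

The forecaster reasoned that an exchange of two oxygen groups through four centres would be costly, because both oxygens would have to bridge carbon and nitrogen with poor overlap. It thought that the methyl group on C5 and the second hydroxyl group on N6 would help only slightly. The forecaster judged that any separation of charge would find no relief without a surrounding medium. It therefore expected a barrier in the range it thought usual for four-centre exchanges. The forecaster argued that the same kinds of bond are traded for one another, so the energy change should be close to zero and the transition state should lie midway. The forecaster assumed that carbon would tolerate positive character better than nitrogen, so the carbon-oxygen bond should be stretched beyond the nitrogen-oxygen bond.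

Now the optimised saddle point, beginning with its geometry. The nitrogen-oxygen bond that breaks starts with N6-O3 measuring 1.44 Å at the reactant end of the path, and the saddle point has N6-O3 measuring 2.11 Å at the transition state. On this distance, the forecast of 1.88 Å for N6-O3 came out 0.23 Å too short. The carbon-oxygen bond that breaks starts with C5-O2 measuring 1.40 Å at the reactant end of the path, and the calculation finds C5-O2 measuring 1.86 Å at the transition state. The forecast of 1.98 Å for C5-O2 came out 0.12 Å too long, which counts as a hit. The guess that the carbon-oxygen bond would be stretched beyond the nitrogen-oxygen bond does not hold, however: N6-O3 is the more stretched. The two forming contacts appear as N6-O2 measuring 2.01 Å and C5-O3 measuring 1.88 Å. The structure carries a single imaginary frequency of 849i cm-1; within that mode, C5-O2 makes up 42% of the stretching of the four forming and breaking bonds in the imaginary mode, and C5-O3 makes up 41% of the stretching of the four forming and breaking bonds in the imaginary mode.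

How far has each bond come? A convention is needed here: the charges are IAO charges and the bond orders are of Wiberg's kind, in the IAO basis, at B3LYP-D3(BJ)/def2-SVP. Among the breaking bonds, N6-O3 stands at 74% of its change in bond order at the transition state, and C5-O2 stands at 60% of its change in bond order. Among the forming bonds, N6-O2 stands at 30% of its change in bond order, and C5-O3 stands at 38% of its change in bond order. For the sequence on nitrogen, along the path N6-O3 changes before N6-O2. The measure of evenness is a synchronicity of 0.78 at the transition state, and the path has a single stage. Over the whole set, on average the four forming and breaking bonds stand at 50% of their change in bond order at the transition state. As to the place of the saddle point on the path, the blind forecast that the transition state would be central holds: the saddle point is central.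

The energies remain, and their convention comes with them: the level is M06-2X/def2-TZVP//B3LYP-D3(BJ)/def2-SVP in the gas phase and the energies are given in electronic energy, unless something else is named; a barrier is counted from the minimum at the reactant end of the path. The two minima are separated by a reaction energy of -4.5 kcal/mol in electronic energy between the minima at the two ends of the path at M06-2X/def2-TZVP//B3LYP-D3(BJ)/def2-SVP in the gas phase. At this level, the step is more downhill than the forecaster's guess of an energy change close to zero. For the climb, the computed values depend on the functional: with the saddle point and the minima on both sides kept as optimised at B3LYP-D3(BJ)/def2-SVP, the barrier in electronic energy above the minimum at the reactant end of the path in the gas phase comes to 66.6 kcal/mol at B3LYP-D3(BJ)/def2-SVP, 73.2 kcal/mol at ωB97M-V/def2-TZVP and 79.5 kcal/mol at M06-2X/def2-TZVP. Concerning that height, the blind forecast of 46.0 kcal/mol for the barrier in electronic energy above the minimum at the reactant end of the path at M06-2X/def2-TZVP//B3LYP-D3(BJ)/def2-SVP in the gas phase came out 33.5 kcal/mol too low.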